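`FC(F)[C@@H:3]([CH2:4][CH:6]=[CH2:7])[CH:9]=[CH2:1]>>FC(F)/[CH:3]=[CH:9]\[CH2:1][CH2:7][CH:6]=[CH2:4]`

`c1ccc(O[C@@H:3]([CH2:4][CH:6]=[CH2:7])[CH:9]=[CH2:1])cc1>>c1ccc(O/[CH:3]=[CH:9]\[CH2:1][CH2:7][CH:6]=[CH2:4])cc1`

As drawn, from left to right, either reaction is a Cope rearrangement.

The difluoromethyl member and the phenoxy member share one reacting skeleton: a chain of six carbons running C1, C9, C3, C4, C6, C7, with a double bond at each end, C9-C1 and C7-C6. I read each starting material as an open-chain diene, with a vinyl group and an allyl group on the same carbon, C3, which also carries one hydrogen and the group that differs.

The bond changes are the same in both reactions. A new bond forms between C7 and C1, the two ends of the chain, and C4-C3 in the middle of the chain breaks. C9-C1 drops to a single bond, and so does C7-C6. C3-C9 rises to a double bond, and so does C6-C4.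

The one group that is changed sits on C3, directly on an atom of the bond that breaks. In the difluoromethyl member it is a carbon bearing two fluorines and a hydrogen. In the phenoxy member it is a benzene ring joined to C3 through an oxygen.

Each product is again an open-chain diene, with a terminal double bond at C6-C4 and the new bond C7-C1 in the two-carbon link between the alkenes. The group stays on C3, now a carbon of a double bond, and as drawn it stands on the same side of that double bond as C1.

At 1.0 kcal/mol or less a gap counts as too close to call; every barrier below is an electronic energy in the gas phase; the zero of both barriers is the reactant at its lowest located minimum; the geometries come from B3LYP-D3(BJ)/def2-SVP for both levels.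

At B3LYP-D3(BJ)/def2-SVP the calculation gives 32.9 kcal/mol for the difluoromethyl member and 31.3 kcal/mol for the phenoxy member; the gap is 1.6 kcal/mol, and the lower barrier is the phenoxy member's.

The difluoromethyl member's barrier stands at 38.8 kcal/mol and the phenoxy member's at 38.4 kcal/mol at ωB97M-V/def2-TZVP, a gap of 0.4 kcal/mol: too close to call.

The barriers move by +5.9 kcal/mol for the difluoromethyl member and by +7.1 kcal/mol for the phenoxy member between B3LYP-D3(BJ)/def2-SVP and ωB97M-V/def2-TZVP: the gap (the phenoxy member's barrier less the difluoromethyl member's) goes from -1.6 kcal/mol to -0.4 kcal/mol and so moves by 1.2 kcal/mol.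

Over 249 counted pairs, made of 192 reactions of this class, 7.7 kcal/mol is the median size of a barrier's move and 0.7 kcal/mol that of a gap's; eight of ten gaps move by 1.4 kcal/mol or less; where the gap is called at B3LYP-D3(BJ)/def2-SVP, in 150 pairs, the order holds at ωB97M-V/def2-TZVP in 126, turns in none and is too close to call in 24; this pair is one of those counted.

For a further pair of this class, the gap at ωB97M-V/def2-TZVP is estimated as the gap at B3LYP-D3(BJ)/def2-SVP, plus or minus 1.4 kcal/mol in eight cases of ten; a single barrier is another matter: its median move, 7.7 kcal/mol, is at least twice the gap's, 0.7 kcal/mol; none of these numbers says how accurate either level is.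

The gap of this pair moves by 1.2 kcal/mol, which lies within the 1.4 kcal/mol that covers eight cases of ten; the phenoxy member has the lower barrier at B3LYP-D3(BJ)/def2-SVP; at ωB97M-V/def2-TZVP the two are too close to call.

How often such an estimate holds was counted on some computed cases of the class; for further cases it may hold less often.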